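Reading the groups off the drawing, in `C=[C:2](O)[C:5](N)=O.C[CH:9]=[CH2:7]>>C=[C:2](O)[CH:9](C)[CH2:7][C:5](N)=O`: C2 bears a hydroxyl group and a double bond to a methylene carbon, and its neighbour C5 is the carbonyl carbon of a primary amide; C9 bears a methyl group and one hydrogen, and C7, its double-bond partner, is a methylene end. In this step, as in every member of its class, two carbon-carbon bonds form, a carbon-carbon bond breaks and a carbon-carbon double bond becomes a single bond; the members are steps that start from two molecules, all from a public data set and recomputed here. For the class it counts which bonds change and which of them share an atom, nothing else in the molecules; no member has more than 10 non-hydrogen atoms.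

Note for later: the molecule holding C2 and C5 is an acrylamide with a hydroxyl group on its alpha carbon, and C2 is an enol carbon joined directly to the amide carbon C5. The other molecule is propene, with C9 its substituted alkene carbon and C7 its unsubstituted one. The bond to cut is C2-C5, the single bond between the enol carbon and the amide carbon. C9-C2 forms at the enol end of that bond, and C7-C5 forms at the amide end. C9-C7 drops to a single bond. C2, C5, C7 and C9 make up a ring of four atoms at the saddle point. New in `C=[C:2](O)[CH:9](C)[CH2:7][C:5](N)=O` is a two-carbon link between the enol carbon and the amide carbon: C9 now bears the methyl group, one hydrogen, C2 and C7; C7 is a methylene bearing C9 and C5; C2 bears C9 in place of C5, and C5 bears C7 in place of C2.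

Measured from the separated molecules, the two barriers share one level, B3LYP-D3(BJ)/def2-SVP, which also gave geometries and harmonic frequencies; each gas counts as ideal, 1 atm, 298.15 K; in this class two molecules meet at the saddle point. To the electronic barrier are added the changes in zero-point energy and thermal enthalpy and the entropy term, which is minus the temperature times the change in entropy. This step's barrier is 81.1 kcal/mol in electronic energy and 94.2 kcal/mol in free energy: a correction of +13.1 kcal/mol. By itself the entropy term is +13.9 kcal/mol: two molecules that moved freely are one unit at the saddle point, and that motion is now vibration. The class is counted over 186 steps: their median correction is +13.8 kcal/mol, and four in five of them fall between +12.2 kcal/mol and +15.2 kcal/mol; the step told here lies inside that range. With 13.8 kcal/mol added, the electronic barrier met the barrier in free energy within 1.6 kcal/mol in at least four of five counted steps; the same serves for a further step of the class. Here: 94.9 kcal/mol by the sum, 94.2 kcal/mol by the calculation: 0.7 kcal/mol apart, inside the margin.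

How often such an estimate holds was counted on some computed cases of the class; for further cases it may hold less often.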